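Note to self on this step, to read forward from the structures: `C1CC[S:8]C1.COC[CH2:9][Br:6]>>COC[CH2:9][S+:8]1CCCC1.[Br-:6]`.

The forecaster thought that the ring sulfur S8 would attack C9 and that Br6 would leave as bromide in the same move. As drawn, from left to right, this step is a bimolecular alkylation of a sulfide by an alkyl halide to a sulfonium salt. Partner A is `C1CC[S:8]C1`, which bears S8, and partner B is `COC[CH2:9][Br:6]`, which bears Br6 and C9.

What can be read off the drawing comes next. Partner A is a ring of five atoms: four carbons and one sulfur. S8 is that sulfur, and it carries no charge on the left side. Partner B is an unbranched chain: a methoxy group on one methylene carbon, then C9 as the second methylene carbon, with Br6 on it. On the right side S8 carries a formal plus and Br6 stands alone with a formal minus. As drawn, S8-C9 forms and C9-Br6 breaks.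

The forecaster reasoned that neutral partners would give charged products here, and that a polar medium should ease that separation of charge. It reasoned that the unbranched chain would leave the back of C9 open to attack. The forecaster thought the ether oxygen would pull mildly through the bonds and make C9 slightly keener for attack. The sulfur should be soft and polarizable, and it should suit a soft, weak carbon-bromine bond. Bromide was thought to be a good leaving group. The forecaster inferred a value for the barrier from these points. It reasoned that a large sulfur atom would make S8-C9 long at the transition state. The forecaster expected C9-Br6 to be stretched past its normal length and still unbroken. It reasoned that partly developed charge and a soft nucleophile would place the transition state in the centre of the path.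

Now the calculation, one item at a time. The path has a single stage.

Geometry comes next, starting with the incoming bond. The optimised saddle point has S8-C9 at 2.54 Å at the transition state. The forecast of 2.40 Å for S8-C9 was 0.14 Å too short, which counts as a hit. In the optimised product the same pair of atoms shows S8-C9 at 1.83 Å at the product end of the path.

The departing bond is the other length to check. Partner B enters with C9-Br6 at 1.99 Å at the reactant end of the path, and the saddle point has C9-Br6 at 2.50 Å at the transition state. The forecast of 2.55 Å for C9-Br6 was 0.05 Å too long, which counts as a hit.

How far have the two bonds come at the saddle point? By bond order is meant the Wiberg bond order in the IAO basis, by charge the IAO charge, at B3LYP-D3(BJ)/ma-def2-SVP (with p functions on hydrogen). The computed structure carries an S8-C9 bond order of 0.35 at the transition state and a C9-Br6 bond order of 0.48. S8-C9 stands at 35% of its change in bond order, and C9-Br6 stands at 50% of its change in bond order. The two forming and breaking bonds have made 43% of their change in bond order on average. The blind forecast that the transition state would be central holds: this is a central transition state.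

Charges go atom by atom, each beside its own starting value. The path takes S8 from a charge of -0.03 e on S8 at the reactant end of the path to a charge of 0.19 e on S8 at the transition state. C9 goes from a charge of -0.25 e on C9 at the reactant end of the path to a charge of -0.15 e on C9 at the transition state. Br6 goes from a charge of -0.13 e on Br6 at the reactant end of the path to a charge of -0.61 e on Br6 at the transition state.

A quick look at the frontier orbitals of the separate partners belongs here. On that question, the gap from the HOMO of partner B to the LUMO of partner A at B3LYP-D3(BJ)/ma-def2-SVP (with p functions on hydrogen), 7.7 eV, is larger than the gap from the HOMO of partner A to the LUMO of partner B at B3LYP-D3(BJ)/ma-def2-SVP (with p functions on hydrogen), 5.6 eV.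

Energies are the last topic. Barriers are counted from the separated molecules; unless something else is named they are given in electronic energy, in a conductor-like polarizable continuum model of acetonitrile, at ωB97M-V/def2-TZVP//B3LYP-D3(BJ)/ma-def2-SVP (with p functions on hydrogen); the geometries were optimised in that medium too. The cost of reshaping the partners is the place to begin. The 0.1 kcal/mol of electronic energy to distort partner A, the 23.4 kcal/mol of electronic energy to distort partner B and the electronic interaction energy of -11.5 kcal/mol between them add up to the barrier of 12.0 kcal/mol in electronic energy above the separated molecules at B3LYP-D3(BJ)/ma-def2-SVP (with p functions on hydrogen) in a conductor-like polarizable continuum model of acetonitrile. For the step as a whole, the calculation arrives at a reaction energy in electronic energy between the separate, relaxed molecules of the two sides at ωB97M-V/def2-TZVP//B3LYP-D3(BJ)/ma-def2-SVP (with p functions on hydrogen) in a conductor-like polarizable continuum model of acetonitrile that comes to -8.3 kcal/mol.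

That leaves the height of the climb, across the levels. On the geometries optimised at B3LYP-D3(BJ)/ma-def2-SVP (with p functions on hydrogen), the saddle point's and those of the minima on both sides, the barrier in electronic energy above the separated molecules in a conductor-like polarizable continuum model of acetonitrile comes to 12.0 kcal/mol at B3LYP-D3(BJ)/ma-def2-SVP (with p functions on hydrogen), 12.3 kcal/mol at B3LYP-D3(BJ)/def2-TZVP, 18.2 kcal/mol at M06-2X/def2-TZVP, 19.0 kcal/mol at ωB97X-D/def2-TZVP and 18.3 kcal/mol at ωB97M-V/def2-TZVP. The blind forecast of 20.0 kcal/mol for the barrier in electronic energy above the separated molecules at ωB97M-V/def2-TZVP//B3LYP-D3(BJ)/ma-def2-SVP (with p functions on hydrogen) in a conductor-like polarizable continuum model of acetonitrile was 1.7 kcal/mol too high, which counts as a hit.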